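`FC(F)(F)[C:3]#[N+:1][O-:2].CC/[CH:4]=[CH:6]/[N+](=O)[O-]>>CC[C@H:4]1[C:3](C(F)(F)F)=[N:1][O:2][C@@H:6]1[N+](=O)[O-]`

`FC(F)(F)[C:3]#[N+:1][O-:2].O=[N+]([O-])/[CH:6]=[CH:4]/C1CC1>>O=[N+]([O-])[C@H:6]1[O:2][N:1]=[C:3](C(F)(F)F)[C@@H:4]1C1CC1`

Each of the two reactions drawn here, read from left to right, is a 1,3-dipolar cycloaddition of a nitrile oxide to an alkene.

A single group separates the two reactions: the ethyl group on C4 of the ethyl member is replaced by a cyclopropyl group in the cyclopropyl member. The ethyl group is joined to C4 through its methylene end, and the cyclopropyl group through one carbon of its ring of three carbons. The rest of the drawing is common to both members.

The first molecule in each reaction is the same nitrile oxide. Its C3 carries a trifluoromethyl group and is triply bonded to N1, which bears the positive formal charge; N1 is bonded to O2, which bears the negative one. The second molecule is an alkene drawn trans, with a double bond between C4 and C6. A nitro group stands on C6, and the varied group stands on C4.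

In both members, C3-C4 forms and O2-C6 forms, while no drawn bond breaks. C4-C6 drops to a single bond, and the link between C3 and N1 is drawn double in the product. The varied group therefore sits directly on C4, an atom that gains a new bond.

Each product is a ring of five atoms, O2, N1, C3, C4 and C6. In it, C3 keeps the trifluoromethyl group, C4 keeps the ethyl or cyclopropyl group, and C6 keeps the nitro group. C4 and C6 are stereocentres, each drawn with one defined configuration.

Which barrier is the lower is said only for gaps over 1.0 kcal/mol; either member's barrier starts from the separated molecules; one set of geometries, from B3LYP-D3(BJ)/def2-SVP, serves both kinds of energy, and the harmonic frequencies come from there too; the barriers are given at B3LYP-D3(BJ)/def2-SVP, in the gas phase, all of them; 298.15 K and 1 atm, ideal gas, are the conditions of the free energies; two freely moving molecules have become one body at the saddle point, which trades translation and rotation for vibration, and the free energy counts this trade where the electronic energy does not.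

In electronic energy, the ethyl member has a barrier of 7.3 kcal/mol and the cyclopropyl member one of 7.8 kcal/mol; with 0.5 kcal/mol between the two, the barriers are too close to call.

The barriers in free energy are 21.4 kcal/mol for the ethyl member and 23.0 kcal/mol for the cyclopropyl member: the ethyl member has the lower barrier, by 1.6 kcal/mol.

The barriers move by +14.1 kcal/mol for the ethyl member and by +15.2 kcal/mol for the cyclopropyl member between electronic energy and free energy: the gap (the cyclopropyl member's barrier less the ethyl member's) goes from +0.5 kcal/mol to +1.6 kcal/mol and so moves by 1.1 kcal/mol.

Taking the counted pairs of the class together, 781 pairs of 884 reactions, a gap moves by 0.4 kcal/mol in the median where a barrier moves by 13.0 kcal/mol (sizes alone), and by 0.8 kcal/mol or less in eight pairs of ten; of the 445 pairs whose gap is called in electronic energy, the order in free energy is the same in 367, the reverse in none and too close to call in 78; this pair is one of those counted.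

For a further pair of this class, take the gap in electronic energy as the estimate of the gap in free energy, usually to within 0.8 kcal/mol; the barriers themselves move at least twice as far: 13.0 kcal/mol in the median against 0.4 kcal/mol; these numbers are on the change of the kind of energy alone, not on how true the harmonic treatment is.

This pair's gap moves by 1.1 kcal/mol, beyond the allowance of 0.8 kcal/mol; too close to call in electronic energy, the pair's order is called in free energy: the ethyl member has the lower barrier.

How often such an estimate holds was counted on some computed cases of the class; for further cases it may hold less often.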